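We change one group and nothing else. Here is the dimethylcarbamoyl member, `C[C:7](C)=[N+:9]=[N-:6].CN(C)C(=O)C[C:2]#[CH:1]>>CN(C)C(=O)C[C:2]1=[CH:1][N:6]=[N:9][C:7]1(C)C`, and here is the (methoxycarbonyl)methyl member, `C[C:7](C)=[N+:9]=[N-:6].COC(=O)CC[C:2]#[CH:1]>>COC(=O)CC[C:2]1=[CH:1][N:6]=[N:9][C:7]1(C)C`. The diazo partner `CC(C)=[N+]=[N-]` is common to both. Each alkyne carries a methylene on C2, and on that methylene stands either the dimethylcarbamoyl group or the (methoxycarbonyl)methyl group.

Let us read the drawing. C7, the diazo carbon, bonds to C2, and the end nitrogen N6 bonds to C1. Two bonds form, and C1, C2, C7, N9 and N6 close a ring of five atoms. The changed group sits on neither reacting carbon: one methylene stands between it and C2.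

That leaves us some questions for the board. How high is the barrier in each member? Does a group in this position touch both new bonds, or one of them? And where does the step end?

We need a common footing for the energies: here the level is ωB97M-V/def2-TZVP//B3LYP-D3(BJ)/def2-SVP in the gas phase, energies are told in electronic energy and a barrier is measured from the separated molecules, save where something else is named. Turning to the barrier, from the (methoxycarbonyl)methyl member to the dimethylcarbamoyl member the barrier in electronic energy above the separated molecules at ωB97M-V/def2-TZVP//B3LYP-D3(BJ)/def2-SVP in the gas phase goes down by 2.0 kcal/mol, from 12.9 kcal/mol to 10.9 kcal/mol.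

Now we look at the two transition states. The methylene stands on C2. We begin with the bond at that carbon, C7-C2: how long is it in each member? In the optimised structures, C7-C2 at the transition state of the (methoxycarbonyl)methyl member, 2.30 Å, is shorter than that bond at the transition state of the dimethylcarbamoyl member, 2.34 Å. And what about the bond at the other alkyne carbon, N6-C1? Here N6-C1 at the transition state of the (methoxycarbonyl)methyl member, 2.30 Å, is longer than that bond at the transition state of the dimethylcarbamoyl member, 2.25 Å.

Distances alone leave open how far each bond has come, so we bring in bond orders: the bond orders are of Wiberg's kind, in the IAO basis, at B3LYP-D3(BJ)/def2-SVP. Reading the carbamoyl structure by those orders, at the transition state of the dimethylcarbamoyl member, C7-C2 and N6-C1 are about equally far along. Setting the pair side by side, the two members are about the same in the share of its change in bond order that C7-C2 has made and the share of its change in bond order that N6-C1 has made, all at the transition state. And where on the path do these saddle points stand? The calculation places them clearly: the transition state is early in both members.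

Let us move to the far end of the step. Both products hold the ring of C1, C2, C7, N9 and N6, and they differ only in the group on the methylene. Comparing the two sides of the reaction, the reaction energy in electronic energy between the separate, relaxed molecules of the two sides at ωB97M-V/def2-TZVP//B3LYP-D3(BJ)/def2-SVP in the gas phase for the dimethylcarbamoyl member, -62.0 kcal/mol, is lower than that for the (methoxycarbonyl)methyl member, -60.5 kcal/mol.

Finally we put the two barriers next to each other once again, and the barrier in electronic energy above the separated molecules at B3LYP-D3(BJ)/def2-SVP in the gas phase for the (methoxycarbonyl)methyl member, 9.6 kcal/mol, is higher than that for the dimethylcarbamoyl member, 7.0 kcal/mol.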